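Which groups sit at the reacting atoms of `C[C:6]#[CH:4].C[Si](C)(C)C[S:5][OH:1]>>C[Si](C)(C)C[S@@:5](/[CH:4]=[CH:6]/C)=[O:1]`? In the alkyne `[CH:4]#[C:6]C`, the terminal carbon C4 bears a hydrogen and the internal carbon C6 bears a methyl group. In the sulfenic acid `C[Si](C)(C)C[S:5][OH:1]`, S5 carries the hydroxyl oxygen O1, with H1 on it, and a methylene carbon; that methylene carbon bears the trimethylsilyl group.

The step drawn here, read from left to right, is a syn addition of a sulfenic acid to an alkyne over five centres, giving the vinyl sulfoxide.

Which bonds change between the named atoms? The O1-H1 bond breaks and H1 arrives on C6, where the new C6-H1 bond forms. At the other alkyne carbon, S5 binds to C4 in the new C4-S5 bond. The C6-C4 triple bond is drawn as a double bond on the product side.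

What is new in the product `C/[CH:6]=[CH:4]/[S@@:5](=[O:1])C[Si](C)(C)C`? Across the new carbon-carbon double bond, S5 on C4 stands trans to the methyl group on C6 as drawn. S5 is now drawn as a stereocentre with a double bond to O1.

Barriers from the separated molecules, in electronic energy, in the gas phase, on geometries optimised at B3LYP-D3(BJ)/def2-SVP.

Between B3LYP/def2-SVP and B3LYP-D3(BJ)/def2-SVP this step's barrier moves by -6.7 kcal/mol: from 16.3 kcal/mol to 9.6 kcal/mol. Computed alike, 338 steps of its class show a median move of -6.4 kcal/mol; between -9.1 kcal/mol and -5.1 kcal/mol fall eight of ten moves: this step lies inside that span. For a next step computed alike expect the barrier at B3LYP-D3(BJ)/def2-SVP within 2.7 kcal/mol of its barrier at B3LYP/def2-SVP plus the class's median: of the steps counted, eight of ten or more bear that out. This step's own barriers, 16.3 kcal/mol at B3LYP/def2-SVP and 9.6 kcal/mol at B3LYP-D3(BJ)/def2-SVP, differ by 6.7 kcal/mol; after the median is added the sum, 9.9 kcal/mol, stands 0.3 kcal/mol away, within the allowance. This step is one of the 338 steps counted.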